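I start at the reactant end of the path, with every bond as drawn. The reaction is `C/[N+:3]([CH2-:6])=[CH:9]/C.C[C:8]#[C:5]c1cccnc1>>C[N:3]1[CH2:6][C:8](C)=[C:5](c2cccnc2)[C@H:9]1C`.

I take the left side first. One molecule is `[CH2-:6]/[N+:3](C)=[CH:9]\C`. N3 carries a positive formal charge and a methyl group. C6 is a methylene end with a negative formal charge, bonded to N3. C9 is double-bonded to N3 and carries one hydrogen and a methyl group. I note the chain of three atoms: C6, N3, C9.

The other molecule is `C[C:8]#[C:5]c1cccnc1`. Its triple bond joins C8 and C5. C8 carries a methyl group. C5 carries the pyridine ring. I note the pair of atoms: C8, C5.

Now the right side, `C[C:8]1=[C:5](c2cccnc2)[C@@H:9](C)[N:3](C)[CH2:6]1`. I read the ring off it: N3, C6, C8, C5, C9, five atoms, closed back to N3. Two bonds form: C9-C5 and C6-C8. I check the ends. C6 goes to C8, the carbon with the methyl group. C9 goes to C5, the carbon with the pyridine ring. C9-N3 drops to a single bond. The link between C5 and C8 is triple on the left and double on the right. The formal charges on N3 and C6 are gone from the drawing. That settles the bookkeeping, and I move on.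

The step drawn here, read from left to right, is a 1,3-dipolar cycloaddition of an azomethine ylide to an alkyne.

The path runs in one stage.

Now I need numbers for the path. Unless something else is named, an energy here is an electronic energy at B3LYP-D3(BJ)/def2-SVP in the gas phase and a barrier is counted from the complex of the two partners. Bond orders are Wiberg bond orders in the IAO basis.

Where does the transition state lie? The transition state is reached at 27% of the stretch of the path in which the bonds change. How high is it? The calculation has a barrier that comes to 5.8 kcal/mol in electronic energy above the complex of the two partners at B3LYP-D3(BJ)/def2-SVP in the gas phase. Right beside it stands a barrier that comes to 8.1 kcal/mol in electronic energy above the complex of the two partners at ωB97M-V/def2-TZVP//B3LYP-D3(BJ)/def2-SVP in the gas phase.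

At the transition state I look at C9-C5 and C6-C8. 27% into the stretch of the path in which the bonds change, the electronic energy at B3LYP-D3(BJ)/def2-SVP in the gas phase stands at 5.8 kcal/mol above the complex of the two partners; C9-C5 is 2.64 Å long (bond order 0.15), C6-C8 is 2.33 Å long (0.28).

How far have C9-C5 and C6-C8 come at the transition state? The two forming bonds have made 20% of their change in bond order at the transition state, on average: by that measure (under 40% early, over 60% late) it is early; where it lies on the way, in per cent of the stretch, is another measure.

I check C9-C5 and C6-C8 once more. 74% into the stretch of the path in which the bonds change, the electronic energy at B3LYP-D3(BJ)/def2-SVP in the gas phase stands at 26.8 kcal/mol below the complex of the two partners; C9-C5 is 2.04 Å long (bond order 0.67), C6-C8 is 1.62 Å long (0.91).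

The path goes on beyond the point at 74% of that stretch: the energy there is still 46.2 kcal/mol above the minimum at the product end of the path. The whole path carries a reaction energy that comes to -73.0 kcal/mol in electronic energy between the minima at the two ends of the path at B3LYP-D3(BJ)/def2-SVP in the gas phase.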